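What happens to the barrier and the transition state of this nitrile sulfide addition when the methyl group on the alkyne is replaced by an ethoxy group?

Start with the drawings. The dipole is the same in both reactions, `[S-:4][N+:8]#[C:3]c1ccc(Cl)cc1`, with its chloroaryl ring on C3, then N8, then S4 at the far end. The alkyne partner is `[CH:9]#[C:7]OCC` in the ethoxy member and `[CH:9]#[C:7]C` in the methyl member. C9 carries a hydrogen in both, and C7 carries the group that varies. Two bonds form, C3-C9 and S4-C7, and they close the ring of `CCO[c:7]1[cH:9][c:3](-c2ccc(Cl)cc2)[n:8][s:4]1` or `C[c:7]1[cH:9][c:3](-c2ccc(Cl)cc2)[n:8][s:4]1`. The change therefore sits directly on an atom that gains a bond: the oxygen of the ethoxy group, or the carbon of the methyl group, is attached to C7 itself.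

What would one expect from these structures alone? The forecaster reasoned that the oxygen lone pair would push electron density onto C9 and would leave C7 electrophilic. It argued that C3 should then pair with nucleophilic C9, and that S4 should pair with C7, with matched polarity at both new bonds. The forecaster judged the methyl group a weak donor that would leave its alkyne nearly unpolarized. The forecaster expected the ethoxy member to have the lower barrier, and it guessed a definite size for the gap.

Now the energies. What follows is electronic energy at ωB97M-V/def2-TZVP on geometries from B3LYP-D3(BJ)/def2-SVP in the gas phase wherever nothing else is named, with each barrier counted from the separated molecules. The blind forecast that the ethoxy member would have the lower barrier holds: the barrier in electronic energy above the separated molecules at ωB97M-V/def2-TZVP//B3LYP-D3(BJ)/def2-SVP in the gas phase for the ethoxy member, 10.3 kcal/mol, is lower than that for the methyl member, 11.9 kcal/mol. Going from one member to the other, the barrier in electronic energy above the separated molecules at ωB97M-V/def2-TZVP//B3LYP-D3(BJ)/def2-SVP in the gas phase of the ethoxy member lies 1.6 kcal/mol below that of the methyl member. The blind forecast of 3.0 kcal/mol for the gap by which the ethoxy member would lie below the other, both barriers taken in electronic energy above the separated molecules at ωB97M-V/def2-TZVP//B3LYP-D3(BJ)/def2-SVP in the gas phase, came out 1.4 kcal/mol too large, which counts as a hit.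

Next, look inside each transition state. By bond order is meant the Wiberg bond order in the IAO basis, at B3LYP-D3(BJ)/def2-SVP. The bond to look at is S4-C7, the one that reaches the carbon carrying the varied group. The share of its change in bond order that S4-C7 has made at the transition state of the methyl member, 17%, is larger than that at the transition state of the ethoxy member, 11%. At the other end of the alkyne stands C9 with its hydrogen, and the bond there is C3-C9. The share of its change in bond order that C3-C9 has made at the transition state of the ethoxy member, 28%, is larger than that at the transition state of the methyl member, 21%. For the pair of forming bonds, the mean share of their change in bond order that the two forming bonds have made at the transition state of the methyl member, 19%, and that at the transition state of the ethoxy member, 19%, are about the same. Within one member, C3-C9 is further along than S4-C7 at the transition state of the ethoxy member.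

How evenly do the two bonds move? The synchronicity at the transition state of the methyl member, 0.89, is larger than that at the transition state of the ethoxy member, 0.55. And where on the path does this point stand? The transition state is early in both members.

Where does the step end? The reaction energy in electronic energy between the separate, relaxed molecules of the two sides at ωB97M-V/def2-TZVP//B3LYP-D3(BJ)/def2-SVP in the gas phase for the ethoxy member, -93.7 kcal/mol, is lower than that for the methyl member, -86.2 kcal/mol.

Last, look at the two barriers once more. The barrier in electronic energy above the separated molecules at B3LYP-D3(BJ)/def2-SVP in the gas phase for the ethoxy member, 3.2 kcal/mol, is lower than that for the methyl member, 7.8 kcal/mol.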